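I start with what the forecaster could see. It had the two drawn structures, the list of bonds that change, the method and the question. It had no energy, no distance and no optimised geometry.

The reactant is `C[N:6]([O:8]N)[C@@H:7](C)[NH2:9]`. N6 and C7 are bonded to each other. N6 carries a methyl group and O8, and O8 carries an amino group. C7 carries a methyl group and N9. The product is `C[N:6]([NH2:9])[C@H:7](C)[O:8]N`. The link between N6 and C7 stays. N9 and O8 swap places across it. N6-N9 forms. C7-O8 forms. C7-N9 breaks. N6-O8 breaks. The reacting atoms form a ring of four atoms at the transition state.

Now the forecast, step by step. The forecaster reasoned that a four-centre exchange of this kind should carry a large barrier. It thought that the weak nitrogen-oxygen bond at N6 would soften that barrier. It reasoned that the lone pairs on both migrating groups could donate into the developing partial bonds. To the forecaster the crossing would then look like a pair of nucleophilic displacements. It concluded that the barrier should lie above ordinary substitutions but below a purely hydrocarbon shift of the same type.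

On the energy balance, the forecaster argued that the gain at carbon would roughly offset the loss at nitrogen. It expected a step close to thermoneutral, so it expected a transition state midway along the path. From that balance it expected the breaking carbon-nitrogen bond to be strongly stretched. It expected the forming nitrogen-nitrogen bond to be somewhat shorter than that, yet still short of a full single bond.

I turn to the computed geometry. I take the forming bond at nitrogen to begin with. The optimised saddle point has N6-N9 measuring 1.74 Å at the transition state. On this distance, the forecast of 1.85 Å for N6-N9 came out 0.11 Å too long, which counts as a hit.

Next, the bond leaving carbon. The reactant minimum shows C7-N9 measuring 1.44 Å at the reactant end of the path. At the saddle point I find C7-N9 measuring 1.68 Å at the transition state. The forecast of 1.95 Å for C7-N9 came out 0.27 Å too long.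

The oxygen side completes the ring, with C7-O8 measuring 2.12 Å and N6-O8 measuring 2.24 Å.

How far has each bond come? A convention is needed here: charges are IAO charges and bond orders are Wiberg bond orders in the IAO basis, at B3LYP-D3(BJ)/def2-SVP. For the nitrogen-oxygen bond, N6-O8 has covered 85% of the way to its product bond order at the transition state. For its counterpart at carbon, C7-O8 has covered 19% of the way to its product bond order. Then N6-N9 has covered 62% of the way to its product bond order, and C7-N9 has covered 40% of the way to its product bond order. Over the whole ring, on average the four forming and breaking bonds stand at 52% of their change in bond order. As to where the saddle point lies, the blind forecast that the transition state would be central holds: the transition state is central.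

Only the height remains. Before any energy I fix the convention: energies are given in electronic energy at M06-2X/def2-TZVP//B3LYP-D3(BJ)/def2-SVP in the gas phase, unless something else is named, and a barrier is counted from the minimum at the reactant end of the path. The two minima are separated by a -11.5 kcal/mol reaction energy in electronic energy between the minima at the two ends of the path at M06-2X/def2-TZVP//B3LYP-D3(BJ)/def2-SVP in the gas phase. At this level the step is more downhill than the nearly thermoneutral one that the forecaster expected. The climb to the four-membered ring comes out as a barrier in electronic energy above the minimum at the reactant end of the path at M06-2X/def2-TZVP//B3LYP-D3(BJ)/def2-SVP in the gas phase that comes to 82.3 kcal/mol. For that height, the blind forecast of 44.0 kcal/mol for the barrier in electronic energy above the minimum at the reactant end of the path at M06-2X/def2-TZVP//B3LYP-D3(BJ)/def2-SVP in the gas phase came out 38.3 kcal/mol too low.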